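Take nothing on trust, and begin at the reactant end of the path, before any bond has started to change, with only what is drawn: `C[N+:3]([B-:7](F)(F)[CH2:6][C:1](c1cccc(F)c1)=[CH2:9])=[CH2:8]>>C[N:3]([B:7](F)F)[CH2:8][CH2:9][C:1](c1cccc(F)c1)=[CH2:6]`. On the left, boron B7 holds two fluorines, the methylene carbon C6 and the nitrogen N3. N3 carries a methyl group and a double bond to the methylene carbon C8; formally N3 is positive and B7 negative. C6 is joined to C1, and C1 bears the fluorinated aryl ring and a double bond to the terminal methylene carbon C9.

As drawn, from left to right, this step is a transfer of the allyl group from boron to the imine carbon within the adduct of an allylborane with an imine, over a ring of six, giving an aminoborane.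

What does the drawing demand? C9-C8 forms and C6-B7 breaks. C1-C6 rises to a double bond, C9-C1 drops to a single bond, and N3-C8 drops to a single bond. On the right, N3 and B7 carry no formal charge. Two matters stay open, and the drawing settles neither: the place of the transition state on the path, and the sequence in which C9-C8 and C6-B7 change.

Any number needs its terms stated: the level is B3LYP-D3(BJ)/def2-SVP in the gas phase, the energies are given in electronic energy and a barrier is counted from the minimum at the reactant end of the path, unless something else is named. Charges are IAO charges and bond orders are Wiberg bond orders in the IAO basis.

Take C9-C8 and C6-B7. What do they measure on the way up? 24% of the way along the stretch of the path in which the bonds change, the electronic energy at B3LYP-D3(BJ)/def2-SVP in the gas phase lies 3.1 kcal/mol above the minimum at the reactant end of the path; C9-C8 measures 2.28 Å (bond order 0.27), C6-B7 measures 1.71 Å (0.74).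

Where, then, does the transition state lie? 36% of the stretch of the path in which the bonds change lies before the transition state. How high is that saddle point? The calculation returns a barrier of 3.6 kcal/mol at B3LYP-D3(BJ)/def2-SVP in the gas phase, in electronic energy, above the minimum at the reactant end of the path. Beside it stands a barrier of 7.0 kcal/mol at ωB97M-V/def2-TZVP//B3LYP-D3(BJ)/def2-SVP in the gas phase, in electronic energy, above the minimum at the reactant end of the path. The ring of six at the saddle point, made up of C1, C6, B7, N3, C8 and C9, is a chair.

Do C9-C8 and C6-B7 change together or one after the other? Along the path C9-C8 changes before C6-B7. Can that claim be pinned to places on the path? C9-C8 is half changed at 41% of the stretch of the path in which the bonds change, while C6-B7 is half changed at 59% of that stretch. Along the path the bonds change in one stage.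

What remains of C6-B7 at the last point of the stretch, and what does C9-C8 measure there? 100% of the way along the stretch of the path in which the bonds change, the electronic energy at B3LYP-D3(BJ)/def2-SVP in the gas phase lies 18.6 kcal/mol below the minimum at the reactant end of the path; C9-C8 measures 1.56 Å (bond order 0.96), C6-B7 measures 2.53 Å (0.08). The path goes on beyond the point at 100% of that stretch: the energy there is still 5.0 kcal/mol above the minimum at the product end of the path. The step as drawn has a reaction energy of -23.6 kcal/mol at B3LYP-D3(BJ)/def2-SVP in the gas phase, in electronic energy, between the minima at the two ends of the path.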